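Let us begin at the reactant end of the path, with the molecule as it is drawn, and read the step from left to right: `O=C([C@H]1C[C@H:8]2[CH:1]=[N:4][C@@H:2]1[N:3]=[N:5]2)C(F)(F)F>>O=C([C@H]1C[CH:8]=[CH:1][N:4]=[CH:2]1)C(F)(F)F.[N:5]#[N:3]`. The step drawn here, read from left to right, is a retro-Diels-Alder loss of dinitrogen from the bicyclic adduct of an azine and an alkene.

Now count the skeleton with me. C8 and C2 are the two bridgeheads, and three bridges of two atoms each run between them. In one bridge you find N5 and N3, joined by a double bond, with N5 on C8 and N3 on C2. In the second you find C1 and N4, also joined by a double bond, with C1 on C8 and N4 on C2. The third bridge is all carbon: a methylene on C8, and on C2 a ring carbon that carries the trifluoroacetyl group. Neither atom of that third bridge has a label, and no bond of theirs is drawn to change.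

Read the two sides against each other, and you see that C8-N5 and N3-C2 break. N5 and N3 leave as dinitrogen, `[N:5]#[N:3]`, and in that molecule N5-N3 rises to a triple bond. On the other side, C8-C1 rises to a double bond, C2-N4 rises to a double bond, and N4-C1 drops to a single bond. What stays behind is `O=C([C@@H]1C=NC=CC1)C(F)(F)F`, a ring of six atoms.

You need the ground rules for the numbers now: energies are given in electronic energy at B3LYP-D3(BJ)/def2-SVP in the gas phase, unless something else is named, and a barrier is counted from the minimum at the reactant end of the path, and the bond orders are of Wiberg's kind, in the IAO basis.

Keep your eye on C8-N5 and N3-C2 as we walk the path: at 2% of the stretch of the path in which the bonds change the electronic energy at B3LYP-D3(BJ)/def2-SVP in the gas phase is 1.5 kcal/mol above the minimum at the reactant end of the path, with C8-N5 at 1.58 Å (bond order 0.87), N3-C2 at 1.57 Å (0.87).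

Where does the transition state lie? The transition state comes at 27% of the stretch of the path in which the bonds change.

What do C8-N5 and N3-C2 look like at that point? At 27% of the stretch of the path in which the bonds change the electronic energy at B3LYP-D3(BJ)/def2-SVP in the gas phase is 7.8 kcal/mol above the minimum at the reactant end of the path, with C8-N5 at 1.85 Å (bond order 0.56), N3-C2 at 1.80 Å (0.58).

How high does it stand? The climb comes out as a barrier of 7.8 kcal/mol at B3LYP-D3(BJ)/def2-SVP in the gas phase, in electronic energy, above the minimum at the reactant end of the path. Beside it stands a barrier of 11.2 kcal/mol at ωB97M-V/def2-TZVP//B3LYP-D3(BJ)/def2-SVP in the gas phase, in electronic energy, above the minimum at the reactant end of the path.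

How far have the two breaking bonds come at the transition state? The two breaking bonds have made 39% of their change in bond order at the transition state, on average: by that measure (under 40% early, over 60% late) it is early; where it lies on the way, in per cent of the stretch, is another measure.

And do C8-N5 and N3-C2 change together or one after the other? Along the path C8-N5 and N3-C2 change together. Along the path the bonds change in one stage.

Now look again at C8-N5 and N3-C2: at 48% of the stretch of the path in which the bonds change the electronic energy at B3LYP-D3(BJ)/def2-SVP in the gas phase is 1.8 kcal/mol above the minimum at the reactant end of the path, with C8-N5 at 2.06 Å (bond order 0.29), N3-C2 at 2.00 Å (0.31).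

At 48% of that stretch the path is not yet at its end: the energy there lies 33.7 kcal/mol above the minimum at the product end of the path. The calculation gives a reaction energy of -31.9 kcal/mol at B3LYP-D3(BJ)/def2-SVP in the gas phase, in electronic energy, between the minima at the two ends of the path.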